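`c1[c:3](c(cc(c1)C1C[C@H](N(c2ccccc2)N=1)c1occc1)C)[O-:4].[CH2:9]([Br:7])C=C`

Two bonds concern you here, class: O4-C9 has to be made and C9-Br7 has to be broken, and this is the reaction as drawn: `c1[c:3](c(cc(c1)C1C[C@H](N(c2ccccc2)N=1)c1occc1)C)[O-:4].[CH2:9]([Br:7])C=C>>c1ccc([C@@H]2CC(c3cc(C)[c:3](cc3)[O:4][CH2:9]C=C)=NN2c2ccccc2)o1.[Br-:7]`. In kind, the step is a substitution of halide by an aryloxide. Now look at what sits on the reacting atoms, one partner at a time. In the substrate, O4 carries the formal negative charge and is bonded to C3 of a benzene ring. The ring carbon next to C3 bears a methyl group. The carbon para to C3 carries a second ring. That ring is five-membered, with two adjacent nitrogens; one of these nitrogens bears a phenyl group, and one ring carbon bears a furan ring. And the allyl bromide? There C9 is a methylene carbon, bonded to Br7 and to a vinyl group. In the product, O4 is bonded to both C3 and C9, and Br7 stands alone as bromide.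

What do you need to ask? How long are the two reacting bonds at the transition state? Which partner gives electrons? How high is the barrier?

Take the lengths. The calculation has 2.08 Å for O4-C9 and 2.44 Å for C9-Br7 in the transition structure. Beside these stand C9-Br7 measuring 1.98 Å at the reactant end of the path and O4-C9 measuring 1.43 Å at the end of the path.

Lengths are one measure, and bond orders are another. Wiberg bond orders and charges are those of GFN2-xTB. How far has each bond changed at the saddle point? The computed structure shows an O4-C9 bond order of 0.30 at the saddle point, beside a C9-Br7 bond order of 0.48. And what of C3-O4, drawn as a single bond on both sides? The same structure gives a C3-O4 bond order of 1.36.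

Which way has charge moved between the partners? The substrate has given up charge at the transition state, and the allyl bromide has taken up charge at the saddle point.

That leaves the height of the step. OrbMol v2 (a neural network potential) provided both geometries and energies. The zero is the partners' complex, with gas-phase electronic energy, if nothing else is said. For this displacement, the calculation shows a 14.5 kcal/mol barrier. The path was followed from a single starting conformer. The potential was built to copy ωB97M-V/def2-TZVPD.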